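`CC(=O)[C@@H:8](C)[C:2]#[N:5]`

C8-N5 and C8-C2 are the bonds at stake in `CC(=O)[C@@H:8](C)[C:2]#[N:5]>>CC(=O)[C@@H:8](C)[N+:5]#[C-:2]`. In this step a carbon-nitrogen bond forms and a carbon-carbon bond breaks; the steps of its class, steps that start from one molecule, taken from two public data sets and computed anew, all share this pattern of bonds between the same elements. For the class it counts which bonds change and which of them share an atom, nothing else in the molecule; no member has more than 10 non-hydrogen atoms.

What is the starting molecule? It is a small open-chain ketone that ends in a cyano group. C8 is the carbon next to the carbonyl group, and it carries four different groups: a hydrogen, a methyl group, the acetyl group and C2. C2 is the carbon of the cyano group, bonded to C8 and, by a triple bond, to N5. N5 is the terminal atom, and neither C2 nor N5 carries a formal charge as drawn.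

How do the reacting atoms relate to one another? C8, C2 and N5 form a chain of three atoms, with C2 in the middle. C8-C2 breaks and C8-N5 forms, so the bond that is lost and the new bond share C8. The two atoms that exchange places at C8 are already bonded to each other in the reactant.

What is new in the product? It is an isocyanide: C2, now the terminal atom, carries a formal negative charge, and N5, now bonded to C8, carries a formal positive charge.

Electronic energies in the gas phase, barriers from the minimum at the reactant end of the path; both levels on geometries from B3LYP-D3(BJ)/def2-SVP. This step's barrier is 61.7 kcal/mol at B3LYP/def2-SVP and 61.2 kcal/mol at B3LYP-D3(BJ)/def2-SVP: it moves by -0.5 kcal/mol. Its class, 297 steps computed alike, has a median of -0.3 kcal/mol for that change, with eight of ten from -1.0 kcal/mol to +0.4 kcal/mol: this step lies inside that span. The class's median move is small, -0.3 kcal/mol, so it is the allowance that counts; for a next step of this class computed alike, add the class's median to its barrier at B3LYP/def2-SVP and allow 0.7 kcal/mol either way for the barrier at B3LYP-D3(BJ)/def2-SVP: it held in eight of ten or more of these steps. Taken as it is, this step's barrier at B3LYP/def2-SVP misses the one at B3LYP-D3(BJ)/def2-SVP by 0.5 kcal/mol; the class's median added gives a sum of 61.4 kcal/mol, 0.2 kcal/mol away: within the allowance. This step is one of the 297 steps counted.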